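`C[C:4](C)(C)[N+:8](C)(N)[O-:1]`

Two bonds carry this step: C4-O1 forms and C4-N8 breaks. In the reactant `C[C:4](C)(C)[N+:8](C)(N)[O-:1]` the quaternary carbon C4 of the tert-butyl group is bonded to N8, which bears a formal positive charge, a methyl group, an amino group and the oxide oxygen O1 with its formal negative charge. In the product `C[C:4](C)(C)[O:1][N:8](C)N` the same carbon is bonded to O1, the bond between O1 and N8 is still in place, and both formal charges are gone. The tert-butyl group thus moves from one atom to its direct neighbour, and no other bond of the drawn structures changes.

The saddle point of this migration and the minima on both sides of it were optimised at B3LYP-D3(BJ)/def2-SVP; each of the other levels discussed below is a single point on those structures. For the energies, barriers are counted from the minimum at the reactant end of the path; unless something else is named they are given in electronic energy, in the gas phase, at B3LYP-D3(BJ)/def2-SVP. How high is the barrier for moving C4 from N8 to O1? And by how much does the number depend on the level at which it is evaluated?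

The shifts come before the absolute values. The dispersion term can be isolated: at B3LYP-D3(BJ)/def2-SVP, in electronic energy, the D3(BJ) dispersion term raises the barrier, counted from the minimum at the reactant end of the path, by 1.3 kcal/mol. For the next level in the series, going from B3LYP-D3(BJ)/def2-SVP to M06-2X/def2-TZVP//B3LYP-D3(BJ)/def2-SVP, in electronic energy in the gas phase, raises the barrier, counted from the minimum at the reactant end of the path, by 5.9 kcal/mol. For the remaining level, going from B3LYP-D3(BJ)/def2-SVP to ωB97M-V/def2-TZVP//B3LYP-D3(BJ)/def2-SVP, in electronic energy in the gas phase, raises the barrier, counted from the minimum at the reactant end of the path, by 2.3 kcal/mol.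

These statements concern one saddle point and four levels, and nothing beyond that is shown. As for the barriers themselves, keeping the structures of the saddle point and of the minima on both sides as B3LYP-D3(BJ)/def2-SVP gave them, the barrier in electronic energy above the minimum at the reactant end of the path in the gas phase is 56.1 kcal/mol at B3LYP-D3(BJ)/def2-SVP, 54.8 kcal/mol at B3LYP/def2-SVP, 62.0 kcal/mol at M06-2X/def2-TZVP and 58.4 kcal/mol at ωB97M-V/def2-TZVP.

The reaction energies are a separate matter. At the level of the geometry the rearrangement has a reaction energy of -17.6 kcal/mol in electronic energy between the minima at the two ends of the path at B3LYP-D3(BJ)/def2-SVP in the gas phase. With the dispersion term left out, the calculation gives a reaction energy of -20.6 kcal/mol in electronic energy between the minima at the two ends of the path at B3LYP/def2-SVP//B3LYP-D3(BJ)/def2-SVP in the gas phase. The third level yields a reaction energy of -15.5 kcal/mol in electronic energy between the minima at the two ends of the path at M06-2X/def2-TZVP//B3LYP-D3(BJ)/def2-SVP in the gas phase. The series closes with a reaction energy of -16.0 kcal/mol in electronic energy between the minima at the two ends of the path at ωB97M-V/def2-TZVP//B3LYP-D3(BJ)/def2-SVP in the gas phase.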